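`C/[N:4]=[C:2](\C1CC1)[O:3][C:6](C)=O`

A methyl group sits on N4, a cyclopropyl group on C2 and an acetyl group on O3 in the reaction `C/[N:4]=[C:2](\C1CC1)[O:3][C:6](C)=O>>C[N:4]([C:2](C1CC1)=[O:3])[C:6](C)=O`. As drawn, from left to right, this step is a Mumm rearrangement.

What does the reactant hold at its reacting atoms? In `C/[N:4]=[C:2](\C1CC1)[O:3][C:6](C)=O`, C2 carries three things: the cyclopropyl group, joined through one of its ring carbons, a double bond to N4, and a single bond to O3. N4 has two neighbours, C2 and its methyl carbon. O3 also has two, C2 and C6. C6 is the carbonyl carbon of the acetyl group, bonded to a methyl group and to a carbonyl oxygen that bears no label. The one ring in the molecule is the three-membered ring of the cyclopropyl group. None of its bonds stands among those that change, and no atom bears a formal charge on either side of the arrow.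

Which bonds change, and between which atoms? N4-C6 forms and O3-C6 breaks, so C6 leaves O3 for N4 and keeps its methyl group and its carbonyl oxygen. C2-O3 rises to a double bond, and C2-N4 drops to a single bond. O3 and N4 stay bonded to C2 on both sides of the arrow, so C2 keeps all three of its neighbours.

What is new in the product? In `C[N:4]([C:2](C1CC1)=[O:3])[C:6](C)=O`, the new bond joins N4 to the acetyl carbon, and O3 is now a carbonyl oxygen on C2. The product is an imide: N4 carries the two carbonyl carbons C2 and C6, and its methyl group.

The geometries come from B3LYP-D3(BJ)/def2-SVP; the barriers, electronic energies in the gas phase, count from the reactant at its lowest located minimum. +1.9 kcal/mol: by so much this step's barrier moves from B3LYP-D3(BJ)/def2-SVP, 16.4 kcal/mol, to ωB97M-V/def2-TZVP, 18.3 kcal/mol. Among the 39 steps of its class computed alike the median move is +1.9 kcal/mol; between +0.8 kcal/mol and +2.7 kcal/mol lie eight of ten: this step lies inside that span. The barrier at B3LYP-D3(BJ)/def2-SVP with the class's median added came within 1.1 kcal/mol of the barrier at ωB97M-V/def2-TZVP in eight of ten or more of these steps: allow for as much on a next step of the class. Tried on this step: 18.3 kcal/mol expected, 18.3 kcal/mol found at ωB97M-V/def2-TZVP: off by 0.0 kcal/mol, inside the allowance.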